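Question: which bonds change in the step `CC(C)[S@@:4](=O)[O:6][CH2:8][CH:1]=[C:3](C)C>>CC(C)[S:4](=O)([C:3](C)(C)[CH:1]=[CH2:8])=[O:6]`, and what barrier does the calculation give for it?

C3-S4 forms and C8-O6 breaks: these are the bonds to be made and broken. The step drawn here, read from left to right, is a [2,3] rearrangement of an allyl sulfinate to an allyl sulfone. In the reactant `C[C:3](C)=[CH:1][CH2:8][O:6][S@:4](=O)C(C)C`, S4 is drawn as a stereocentre and carries an isopropyl group, a doubly bonded oxygen and the singly bonded O6. O6 is joined to the methylene carbon C8, and C8 is joined to the alkene carbon C1, which bears one hydrogen. C1 is double-bonded to C3, the alkene carbon that bears two methyl groups. At the saddle point the reacting atoms S4, O6, C8, C1 and C3 form a ring of five atoms. The product is `[CH2:8]=[CH:1][C:3](C)(C)[S:4](=O)(=[O:6])C(C)C`. C3-C1 drops to a single bond, C1-C8 rises to a double bond and O6-S4 rises to a double bond. C3 is now a quaternary carbon bearing S4, and C1 and C8 make up a terminal vinyl group on it. S4 now bears two doubly bonded oxygens, the isopropyl group and C3.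

Gas phase, electronic energies, barriers from the reactant at its lowest located minimum; the geometries come from B3LYP-D3(BJ)/def2-SVP. This step's barrier reads 35.2 kcal/mol at B3LYP/def2-SVP and 33.1 kcal/mol at B3LYP-D3(BJ)/def2-SVP, a move by -2.1 kcal/mol. The moves of 98 steps computed alike in its class have the median -1.2 kcal/mol; between -2.2 kcal/mol and +0.3 kcal/mol fall eight of ten moves: this step lies inside that span. The allowance is larger than the size of the class's median move, -1.2 kcal/mol, and carries more weight; the barrier at B3LYP-D3(BJ)/def2-SVP of a next step computed alike is estimated by its barrier at B3LYP/def2-SVP with the class's median added, give or take 1.5 kcal/mol: no fewer than eight of ten counted steps lay within the allowance. The bare distance between this step's two barriers is 2.1 kcal/mol; once the median is added the distance is 0.9 kcal/mol (the sum: 34.0 kcal/mol): within the allowance. This step belongs to the 98 steps counted.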